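The reaction as drawn carries a chlorine and a hydrogen on one reacting carbon of the ketene, and a thiophene ring and a hydrogen on the carbonyl carbon of the aldehyde: `O=[C:6]=[CH:1]Cl.c1csc([CH:3]=[O:2])c1>>O=[C:6]1[C@H:1](Cl)[C@H:3](c2cccs2)[O:2]1`. As drawn, from left to right, this step is a [2+2] cycloaddition of a ketene with a carbonyl compound to a beta-lactone.

What is the ketene? In `O=[C:6]=[CH:1]Cl` two double bonds meet at one carbon. C6 is that central carbon: it is doubly bonded to a terminal oxygen on one side and to C1 on the other, and it carries no further substituent. C1 is the end carbon of the chain, and it bears the chlorine and one hydrogen.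

What is the carbonyl compound? In `c1csc([CH:3]=[O:2])c1` C3 is the aldehyde carbon. It bears one hydrogen, is doubly bonded to O2, and is singly bonded to a carbon of the thiophene ring. That ring has five atoms, one of them sulfur, and the ring carbon that holds C3 is a direct neighbour of the sulfur. O2 is bonded to C3 alone.

Which bonds change, and between which atoms? Two bonds form, and each of them joins the two molecules. C1-C3 forms between the end carbon of the ketene and the aldehyde carbon. C6-O2 forms between the central carbon of the ketene and the aldehyde oxygen. C1-C6 drops to a single bond, and C3-O2 drops to a single bond. The terminal oxygen stays doubly bonded to C6 as drawn.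

What is new in the product? `O=[C:6]1[C@H:1](Cl)[C@H:3](c2cccs2)[O:2]1` contains a new ring of four atoms: C6, C1, C3 and O2. C6 is now a ring carbonyl carbon, C1 keeps its chlorine and hydrogen, and C3 keeps its thiophene ring and hydrogen. C1 and C3 are drawn as stereocentres.

Geometries from B3LYP-D3(BJ)/def2-SVP; on them electronic energies in the gas phase, barriers from the separated molecules. The barrier of this step: 18.5 kcal/mol at M06-2X/def2-TZVP; 19.0 kcal/mol at ωB97M-V/def2-TZVP; the move, +0.5 kcal/mol. Eight of ten of the 357 steps of its class computed alike show a move between -1.3 kcal/mol and 0.0 kcal/mol, with a median of -0.9 kcal/mol: this step lies over the upper end of that span. What to allow for on a next step of this class computed alike: 0.9 kcal/mol around the barrier at M06-2X/def2-TZVP with the class's median added, as in eight of ten or more of these steps. This step's own sum, 17.6 kcal/mol, misses its barrier at ωB97M-V/def2-TZVP by 1.4 kcal/mol: more than the allowance.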